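In the reactant of `[H]/N=[CH:2]/[O:9][C:1](C)=[C:6]=C>>[H]/N=[CH:2]/[C:6](=C)[C:1](C)=[O:9]`, C2 bears one hydrogen and a double bond to a nitrogen that carries a hydrogen of its own, and O9 ties C2 to C1; C1 bears a methyl group and a double bond to C6, the central carbon of an allene whose other end is a methylene group. A carbon-carbon bond forms, a carbon-oxygen bond breaks, a carbon-oxygen single bond becomes a double bond and a carbon-carbon double bond becomes a single bond: this pattern the step shares with the other members of its class, steps that start from one molecule, all from a public data set, all recomputed alike. Membership goes by the changing bonds and by which of them share an atom, not by what else the molecule bears; the largest member has 10 non-hydrogen atoms. The unit that shifts is the imine carbon C2, with its hydrogen and its nitrogen. C2 starts on oxygen and ends on carbon: C2-O9 breaks and C6-C2 forms. The new partner, C6, is one atom away from O9, across C1. C1-O9 rises to a double bond, and C1-C6 drops to a single bond. At the saddle point the reacting atoms C2, O9, C1 and C6 form a ring of four atoms. The product is a methyl ketone with O9 as its carbonyl oxygen on C1. C6 now bears C1, C2 and its double bond to the methylene group, and C2 is an imine carbon bonded to C6. Electronic energies in the gas phase, barriers from the minimum at the reactant end of the path; both levels on geometries from B3LYP-D3(BJ)/def2-SVP. At B3LYP-D3(BJ)/def2-SVP this step's barrier is 53.0 kcal/mol, at ωB97M-V/def2-TZVP 55.2 kcal/mol: a move by +2.2 kcal/mol. Of its class 82 steps are computed alike: for them that move has a median of +1.4 kcal/mol, and eight of ten lie between -0.2 kcal/mol and +2.8 kcal/mol: this step lies inside that span. The class moves by +1.4 kcal/mol in the median, by less than its allowance; on a single step the median may help or not; the barrier at ωB97M-V/def2-TZVP of a next step computed alike is estimated by its barrier at B3LYP-D3(BJ)/def2-SVP with the class's median added, give or take 1.6 kcal/mol: the sum lay that near in eight of ten or more of the steps counted. For this step the sum of 53.0 kcal/mol and the median is 54.4 kcal/mol; the barrier at ωB97M-V/def2-TZVP is 55.2 kcal/mol, 0.8 kcal/mol away, within the allowance; without the median the distance is 2.2 kcal/mol. This step is one of the 82 steps counted.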